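The bonds to be made and broken can be read off `C[C:8]([O:1][C@@H:5](c1ccncc1)[CH:3]=[CH2:9])=[NH:4]>>C[C:8](=[O:1])[NH:4][CH2:9]/[CH:3]=[CH:5]/c1ccncc1`: N4-C9 forms, and O1-C5 breaks.

As drawn, from left to right, this step is a [3,3]-sigmatropic rearrangement of an allylic imidate to an amide (the Overman type).

What else has to be rewritten in the drawing? In the reactant, O1 stands between C8 and C5. C8 carries a methyl group and a double bond to N4, while C5 carries the pyridine ring and a vinyl arm that ends in C9. In the product, N4 is tied to C9 and C8 is a carbonyl carbon. So C8-O1 rises to a double bond, and N4-C8 drops to a single bond. On the other arm, C5-C3 rises to a double bond, and C3-C9 drops to a single bond. C5 is a stereocentre in the reactant and an alkene carbon in the product.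

Where does the path cross from one side to the other? The calculation locates the saddle point, and the minima on both sides, at B3LYP-D3(BJ)/def2-SVP in the gas phase. At that saddle point, O1, C8, N4, C9, C3 and C5 form a ring of six atoms, in a chair. Every other level here is a single point on those optimised structures.

How high is the saddle point? Energies are given in electronic energy at B3LYP-D3(BJ)/def2-SVP in the gas phase and a barrier is counted from the reactant at its lowest located minimum, unless something else is named. The step has to pass a 35.0 kcal/mol barrier above the reactant at its lowest located minimum, in electronic energy at B3LYP-D3(BJ)/def2-SVP in the gas phase.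

What do the other two levels give for this barrier? One single point yields a 32.7 kcal/mol barrier above the reactant at its lowest located minimum, in electronic energy at B3LYP-D3(BJ)/def2-TZVP//B3LYP-D3(BJ)/def2-SVP in the gas phase. The other yields a 39.5 kcal/mol barrier above the reactant at its lowest located minimum, in electronic energy at ωB97X-D/6-311+G(d,p)//B3LYP-D3(BJ)/def2-SVP in the gas phase.

What of the whole step, product against reactant? The drawn product holds an amide where the reactant holds an imidate. The calculation arrives at a reaction energy that comes to -22.1 kcal/mol between the reactant and the product, each at its lowest located minimum, in electronic energy at B3LYP-D3(BJ)/def2-SVP in the gas phase. The next single point brings a reaction energy that comes to -20.9 kcal/mol between the reactant and the product, each at its lowest located minimum, in electronic energy at B3LYP-D3(BJ)/def2-TZVP//B3LYP-D3(BJ)/def2-SVP in the gas phase. The remaining one brings a reaction energy that comes to -21.4 kcal/mol between the reactant and the product, each at its lowest located minimum, in electronic energy at ωB97X-D/6-311+G(d,p)//B3LYP-D3(BJ)/def2-SVP in the gas phase.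

How large is each shift of the barrier against the level of the geometry? Taking the levels in the same sequence, from B3LYP-D3(BJ)/def2-SVP to B3LYP-D3(BJ)/def2-TZVP//B3LYP-D3(BJ)/def2-SVP the barrier, counted from the reactant at its lowest located minimum, falls by 2.3 kcal/mol; both barriers are in electronic energy in the gas phase. For the remaining level, from B3LYP-D3(BJ)/def2-SVP to ωB97X-D/6-311+G(d,p)//B3LYP-D3(BJ)/def2-SVP the barrier, counted from the reactant at its lowest located minimum, rises by 4.5 kcal/mol; both barriers are in electronic energy in the gas phase.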